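What sits on the reacting atoms, before anyone asks about energy? The cyanomethyl member is drawn as `CC/[CH:9]=[N+:5](/C)[CH2-:6].N#CC[C:1]#[CH:2]>>CC[C@H:9]1[N:5](C)[CH2:6][C:1](CC#N)=[CH:2]1`. In the first reactant, `[CH2-:6]/[N+:5](C)=[CH:9]\CC`, C6 is a bare methylene end with the formal negative charge, N5 carries the formal positive charge and a methyl group, and C9 carries an ethyl group and one hydrogen. In the second reactant, `[CH:2]#[C:1]CC#N`, C2 is the terminal alkyne carbon with its hydrogen, and C1 carries the group that varies. All five members share this frame. C9-C2 and C6-C1 form, two new bonds in all, and the reacting atoms make a ring of five atoms at the transition state. C9-N5 drops to a single bond, and C2-C1 is drawn double in the product.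

What differs, then, and how close to C1 does it stand? Two alkynes put an unsaturated ring carbon straight on C1: the oxazol-2-yl member, `[CH:2]#[C:1]c1ncco1`, and the 4-pyridyl member, `[CH:2]#[C:1]c1ccncc1`. Two put a methylene between C1 and a functional group: the cyano group in the cyanomethyl member, and the ester group in the (methoxycarbonyl)methyl member, `[CH:2]#[C:1]CC(=O)OC`. The 1,3-dioxolan-2-yl member, `[CH:2]#[C:1]C1OCCO1`, puts a saturated ring carbon on C1, and that carbon bears two oxygens.

What might one make of this from the structures alone? The forecaster reasoned that the first reactant would be an electron-rich dipole. It reasoned that the barrier would depend mainly on how far the group on C1 could pull down the empty orbital of the alkyne. Any obstruction near the new C6-C1 bond was thought to matter in second place. The forecaster expected that the 4-pyridyl group would give the lowest barrier through conjugation with the triple bond. The oxazol-2-yl group should come just above it, with a ring that would be less poor in electrons. The forecaster judged that the three remaining groups could act by induction alone. Cyanomethyl should then come next as the strongest puller, and (methoxycarbonyl)methyl should stand behind it with its weaker ester pull. The 1,3-dioxolan-2-yl group was expected to stand highest, with no conjugation and the greatest obstruction at C1.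

How high are the barriers? The setting, unless another is named: electronic energy, ωB97M-V/def2-TZVP//B3LYP-D3(BJ)/def2-SVP, the gas phase, with a barrier measured from the complex of the two partners. The blind forecast that the barriers would rise in the order the 4-pyridyl member, the oxazol-2-yl member, the cyanomethyl member, the (methoxycarbonyl)methyl member and the 1,3-dioxolan-2-yl member does not hold: in rising order of the barrier in electronic energy above the complex of the two partners at ωB97M-V/def2-TZVP//B3LYP-D3(BJ)/def2-SVP in the gas phase: the 1,3-dioxolan-2-yl member, 2.8 kcal/mol, and the 4-pyridyl member, 3.0 kcal/mol, and the oxazol-2-yl member, 3.0 kcal/mol, about the same; the cyanomethyl member, 4.1 kcal/mol; the (methoxycarbonyl)methyl member, 5.3 kcal/mol. The series spans a range of 2.5 kcal/mol between the lowest and the highest value of the barrier in electronic energy above the complex of the two partners at ωB97M-V/def2-TZVP//B3LYP-D3(BJ)/def2-SVP in the gas phase in the series.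

How firm are these gaps? A check lies in the functional behind the geometries. It brings a 1.4 kcal/mol barrier in electronic energy above the complex of the two partners at B3LYP-D3(BJ)/def2-SVP in the gas phase for the 4-pyridyl member. Beside that stands a 2.1 kcal/mol barrier in electronic energy above the complex of the two partners at B3LYP-D3(BJ)/def2-SVP in the gas phase for the 1,3-dioxolan-2-yl member. The span there comes to a range of 2.7 kcal/mol between the lowest and the highest value of the barrier in electronic energy above the complex of the two partners at B3LYP-D3(BJ)/def2-SVP in the gas phase in the series.

Now the reaction energies. In rising order of the reaction energy in electronic energy between the minima at the two ends of the path at ωB97M-V/def2-TZVP//B3LYP-D3(BJ)/def2-SVP in the gas phase: the oxazol-2-yl member, -85.7 kcal/mol, and the 1,3-dioxolan-2-yl member, -84.9 kcal/mol, about the same; the 4-pyridyl member, -83.0 kcal/mol, and the cyanomethyl member, -82.9 kcal/mol, about the same; the (methoxycarbonyl)methyl member, -81.3 kcal/mol. Does the reaction energy go along with the barrier here?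

Among the five members, in every pair that differs in both, the lower barrier in electronic energy above the complex of the two partners at ωB97M-V/def2-TZVP//B3LYP-D3(BJ)/def2-SVP in the gas phase goes with the lower reaction energy between the minima at the two ends of the path; in one further pair the barrier differs though the reaction energy does not.

Next comes the bond at the carbon that carries the group, C6-C1, at the transition state. In rising order of the length of C6-C1 at the transition state: the cyanomethyl member, 2.54 Å, and the (methoxycarbonyl)methyl member, 2.55 Å, and the 1,3-dioxolan-2-yl member, 2.55 Å, about the same; the 4-pyridyl member, 2.71 Å, and the oxazol-2-yl member, 2.71 Å, about the same. Does the C6-C1 distance go along with the barrier?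

Among the five members, in every pair that differs in both, the lower barrier in electronic energy above the complex of the two partners at ωB97M-V/def2-TZVP//B3LYP-D3(BJ)/def2-SVP in the gas phase goes with the longer C6-C1 distance at the transition state; in three further pairs the barrier differs though that distance does not.

Now the two new bonds inside each member. A single distance tells only part of the geometry. C9-C2 at the transition state of the 4-pyridyl member, 2.44 Å, is shorter than C6-C1, 2.71 Å, and C6-C1 at the transition state of the oxazol-2-yl member, 2.71 Å, is longer than C9-C2, 2.41 Å. C6-C1 at the transition state of the (methoxycarbonyl)methyl member, 2.55 Å, is longer than C9-C2, 2.45 Å. C9-C2 at the transition state of the cyanomethyl member, 2.52 Å, and C6-C1, 2.54 Å, are about the same, and C9-C2 at the transition state of the 1,3-dioxolan-2-yl member, 2.56 Å, and C6-C1, 2.55 Å, are about the same. Does the C9-C2 distance go along with the barrier?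

Among the five members, in three of the six pairs that differ in both, the lower barrier in electronic energy above the complex of the two partners at ωB97M-V/def2-TZVP//B3LYP-D3(BJ)/def2-SVP in the gas phase goes with the shorter C9-C2 distance at the transition state, in the other three with the longer: the two do not go one way together; in one further pair the barrier differs though that distance does not.

Progress along the path and charge remain to be asked about. Bond orders are Wiberg bond orders in the IAO basis and charges are IAO charges, at B3LYP-D3(BJ)/def2-SVP. How far has the path come at the transition state? The transition state is early in all five members. Do the two new bonds keep pace? At the transition state of the cyanomethyl member, C9-C2 and C6-C1 are about equally far along, and at the transition state of the 1,3-dioxolan-2-yl member, C9-C2 and C6-C1 are about equally far along. C9-C2 and C6-C1 are about equally far along at the transition state of the (methoxycarbonyl)methyl member. Where does the charge on C1 stand in each member? In rising order of the charge on C1 at the transition state: the 1,3-dioxolan-2-yl member, -0.11 e; the oxazol-2-yl member, -0.08 e, and the (methoxycarbonyl)methyl member, -0.07 e, and the 4-pyridyl member, -0.07 e, and the cyanomethyl member, -0.07 e, about the same.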